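`N#C[C:8]1=[CH:9][CH:5]=[CH:6]C1.C[CH:2]=[O:1]`

A cyano group sits on C8 and a methyl group on C2 in the reaction `N#C[C:8]1=[CH:9][CH:5]=[CH:6]C1.C[CH:2]=[O:1]>>C[C@@H:2]1[C@@:8]2(C#N)C[C@H:6]([CH:5]=[CH:9]2)[O:1]1`. The step drawn here, read from left to right, is a hetero-Diels-Alder reaction of a diene with a heterodienophile. The diene is `N#C[C:8]1=[CH:9][CH:5]=[CH:6]C1`, a cyclopentadiene ring in which the double bonds C8-C9 and C5-C6 are joined through the single bond C9-C5. Its two ends, C8 and C6, are both bonded to the ring's methylene carbon, which lies outside the list of reacting atoms. C8 carries the cyano group and no hydrogen, whereas C9, C5 and C6 each carry one hydrogen. The heterodienophile is acetaldehyde, `C[CH:2]=[O:1]`, whose carbon-oxygen double bond runs between C2 and O1. C2 carries the methyl group and one hydrogen, and O1 carries no substituent. The labels pair the ends of the two molecules: C2 meets the cyano-bearing carbon C8, and O1 meets C6. Two bonds form: the new bond C8-C2 forms between the two carbon ends, and the new bond C6-O1 forms between carbon and oxygen. C2-O1 drops to a single bond. C8-C9 drops to a single bond, C5-C6 drops to a single bond, and C9-C5 rises to a double bond. At the saddle point the reacting atoms form a ring of six atoms, and the shape is endo. The product `C[C@H:2]1[O:1][C@H:6]2[CH:5]=[CH:9][C@:8]1(C#N)C2` is bicyclic: a new six-membered ring runs through C8, C2, O1, C6, C5 and C9, and the methylene carbon bridges C8 and C6. C8 now bears the cyano group and C2, while C2 bears the methyl group, one hydrogen and O1. Electronic energies in the gas phase, barriers from the separated molecules; both levels on geometries from B3LYP-D3(BJ)/def2-SVP. 26.5 kcal/mol at B3LYP/def2-SVP, 19.0 kcal/mol at B3LYP-D3(BJ)/def2-SVP: this step's barrier moves by -7.5 kcal/mol between the two. The class's own record, 638 steps computed alike: a median move of -7.2 kcal/mol, eight of ten from -8.9 kcal/mol to -6.0 kcal/mol: this step lies inside that span. For a next step of this class computed alike: add the class's median to the barrier at B3LYP/def2-SVP and allow for 1.7 kcal/mol: so near the sum came to the barrier at B3LYP-D3(BJ)/def2-SVP in eight of ten or more of these steps. For this step the sum is 19.3 kcal/mol and the barrier at B3LYP-D3(BJ)/def2-SVP 19.0 kcal/mol: 0.3 kcal/mol apart, within the allowance.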